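Take the step as drawn, `CO[Si:2]C.Brc1ccc([SiH3:5])cc1>>CO[Si@H:2](C)[SiH2:5]c1ccc(Br)cc1`, and read off the job: Si2-Si5 forms, Si2-H5 forms and Si5-H5 breaks. The step drawn here, read from left to right, is an insertion of a silylene into the Si-H bond of a hydrosilane. Partner A is `CO[Si:2]C`, which bears Si2, and partner B is `[SiH3:5]c1ccc(Br)cc1`, which bears Si5 and H5.

What sits on the reacting atoms? Si2 carries a methoxy group and a methyl group, and nothing else. Si5 carries the bromophenyl ring and three hydrogens, and H5 is one of those three. On the right of the arrow, Si2 has four neighbours: the oxygen of the methoxy group, the methyl carbon, the former H5 and Si5, while Si5 keeps its ring and two hydrogens.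

So you have questions to settle. How long are the three bonds at the saddle point? Which partner gives electrons to the other? How high is the climb, and where does the step end?

Start with the geometry. The saddle point has a single imaginary frequency of 335i cm-1 and lengths of 2.39 Å for Si2-Si5 and 1.78 Å for Si2-H5 and 1.70 Å for Si5-H5 at the transition state. Now the ends of the path: you find an Si5-H5 distance of 1.50 Å at the reactant end of the path, an Si2-Si5 distance of 2.37 Å at the product end of the path and an Si2-H5 distance of 1.50 Å.

The bond orders are of Wiberg's kind, in the IAO basis and the charges are IAO charges, at B3LYP-D3(BJ)/def2-SVP. With that in hand, how far has each bond come? Si2-Si5 stands at 72% of its change in bond order at the transition state, while Si2-H5 stands at 53% of its change in bond order. Si5-H5 stands at 54% of its change in bond order. At the transition state, Si2-Si5 is further along than Si5-H5. What about the path as a whole? Along the path the bonds change in one stage, and this is a central transition state.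

Which partner gives electrons? Partner A has given up 0.03 e of charge at the transition state, and partner B has taken up 0.03 e of charge at the transition state. And the frontier orbitals of the two partners? The gap from the HOMO of partner B to the LUMO of partner A at B3LYP-D3(BJ)/def2-SVP, 5.2 eV, is larger than the gap from the HOMO of partner A to the LUMO of partner B at B3LYP-D3(BJ)/def2-SVP, 4.8 eV.

Now to the energy. Energies are given in electronic energy at ωB97M-V/def2-TZVP//B3LYP-D3(BJ)/def2-SVP in the gas phase and a barrier is counted from the complex of the two partners, unless something else is named. How high is the climb, then? The calculation gives a barrier that comes to 10.9 kcal/mol in electronic energy above the complex of the two partners at ωB97M-V/def2-TZVP//B3LYP-D3(BJ)/def2-SVP in the gas phase. And where does the step end? It closes with a -34.2 kcal/mol reaction energy in electronic energy between the minima at the two ends of the path at ωB97M-V/def2-TZVP//B3LYP-D3(BJ)/def2-SVP in the gas phase.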